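`C#[C:9][O:3]/[CH:2]=[NH+:5]\[C-:7](C)C>>C#[C:9][C:7](C)(C)[NH:5][CH:2]=[O:3]`

Among the atoms of the chain from the ethynyl group to the dimethyl carbon, is it the carbon of the formyl unit, between oxygen and nitrogen, whose charge turns most toward positive on the way to the transition state?

As drawn, the reactant is an ethynyl ether of a protonated imidate whose nitrogen is joined to a carbanionic carbon with two methyl groups. The product is a formamide with a tertiary propargyl group on nitrogen. C7-C9 forms and C9-O3 breaks.

Atom by atom, the IAO charge, at B3LYP-D3(BJ)/def2-SVP, in e at the reactant end of the path, then at the transition state, then at the product end: C7 0.04, -0.02, 0.14; C9 0.15, 0.09, -0.04; O3 -0.27, -0.26, -0.46; C2 -0.12, 0.06, 0.31; N5 -0.11, -0.16, -0.33.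

C2 is the carbon with one hydrogen that stands between the ether oxygen and the iminium nitrogen in the reactant, and it is the carbonyl carbon of the formamide in the product. By the computed charges, the largest shift toward positive charge among the labelled atoms on the way to the transition state is C2's: 0.18 e.

The larger part of the shift in charge on the labelled atoms takes place after the transition state.

Bond by bond, the Wiberg order (IAO basis, at B3LYP-D3(BJ)/def2-SVP) at the reactant end of the path, the transition state, the product end: C7-C9 0.01, 0.25, 1.01; C9-O3 1.15, 0.98, 0.01; C7-N5 1.44, 1.18, 0.95; C2-O3 0.92, 1.07, 1.75.

Over the bonds that form or break (C7-C9 and C9-O3), and not over those that only change their order, the synchronicity at the transition state comes to 0.75; at 1 all of them would have gone through the same share of their change in bond order.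

The ethynyl carbon C9 is bonded to the ether oxygen in the reactant and to the dimethyl carbon in the product. For this transfer of the ethynyl group the calculation gives a barrier in electronic energy above the minimum at the reactant end of the path at ωB97M-V/def2-TZVP//B3LYP-D3(BJ)/def2-SVP in the gas phase that comes to 19.7 kcal/mol.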